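The first thought comes from the drawing alone: `C[C:3](=O)[C@@:2]1(c2ccoc2)[CH:7]=[CH:1][CH:5]=[CH:4]1>>C[C:3](=O)[C@@H:7]1[C:2](c2ccoc2)=[CH:4][CH:5]=[CH:1]1`. As drawn, from left to right, this step is a [1,5]-sigmatropic shift of an acyl group around a cyclopentadiene ring.

What can be read off the structures? The reactant holds a five-membered ring. C2 carries the acetyl group and the furyl group, and its ring neighbours are C7 and C4. The acetyl carbon is C3. C3-C2 breaks and C3-C7 forms. In the ring, C2-C4 rises to a double bond and C1-C5 does the same, while C7-C1 and C5-C4 each drop to a single bond.

The forecaster pictured C3 sliding from C2 to the neighbouring ring carbon C7 in a single event. It reasoned that an acyl group should migrate readily. Its carbonyl pi system should interact with the diene while the group bridges two carbons. The forecaster argued that the product should also be the more stable side, with the furyl group conjugated with the ring double bonds. The forecaster concluded that both features should make the migration easy. It expected C3-C7 to stay slightly longer than C3-C2. The acyl carbon should sit roughly symmetric between the two ring carbons, and the forecaster concluded that the transition state would be central.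

What has to be established before any of this can be tested? There must be one saddle point joining the two sides. The calculation locates one with a single imaginary frequency of 494i cm-1, and the path has a single stage. What does that motion involve? Of the stretching of the two forming and breaking bonds in the imaginary mode, C3-C7 makes up 53%.

How long are the two bonds at that point? The bond under stretch starts from a C3-C2 distance of 1.56 Å at the reactant end of the path. The saddle point has a C3-C2 distance of 1.99 Å at the transition state. The forecast of 2.08 Å for C3-C2 is 0.09 Å longer than the calculated value and counts as a hit. Its partner ends at a C3-C7 distance of 1.55 Å at the product end of the path. The saddle point carries a C3-C7 distance of 2.01 Å at the transition state. The forecast of 2.20 Å for C3-C7 is 0.19 Å longer than the calculated value. Set side by side, C3-C7 at the transition state, 2.01 Å, and C3-C2, 1.99 Å, are about the same.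

Distances alone leave open how far each bond has come, and that question needs a measure: by bond order is meant the Wiberg bond order in the IAO basis, by charge the IAO charge, at B3LYP-D3(BJ)/def2-SVP. The saddle point shows a bond order of 0.35 for C3-C7 at the transition state and a bond order of 0.37 for C3-C2. In the ring it shows a bond order of 1.29 for C2-C4 and a bond order of 1.39 for C1-C5, next to a bond order of 1.40 for C7-C1 and a bond order of 1.47 for C5-C4. C3-C7 stands at 36% of its change in bond order, and C3-C2 stands at 60% of its change in bond order. The two forming and breaking bonds have made 48% of their change in bond order on average. The blind forecast that the transition state would be central holds: this is a central transition state.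

Does the charge on the migrating carbon change on the way? The calculation sets C3 with a charge of 0.39 e at the reactant end of the path beside C3 with a charge of 0.40 e at the transition state.

That leaves the energies, and their terms come first: energies are given in free energy (low modes after Grimme, 1 M) at ωB97X-D/def2-TZVP//B3LYP-D3(BJ)/def2-SVP in the gas phase, unless something else is named, and a barrier is counted from the reactant at its lowest located minimum. Which side of the drawing lies lower? The calculation gives a reaction energy of -9.6 kcal/mol in free energy (low modes after Grimme, 1 M) between the separate, relaxed molecules of the two sides at ωB97X-D/def2-TZVP//B3LYP-D3(BJ)/def2-SVP in the gas phase. Does a polar continuum touch the climb? Going from the gas phase to the SMD (solvation model based on density) continuum model of acetonitrile at B3LYP-D3(BJ)/def2-SVP, in electronic energy, lowers the barrier, counted from the reactant at its lowest located minimum, by 1.2 kcal/mol. And how high is the climb itself, and how much hangs on the functional and basis? The barrier in free energy (low modes after Grimme, 1 M) above the reactant at its lowest located minimum in the gas phase, always with the saddle point and the minima on both sides as optimised at B3LYP-D3(BJ)/def2-SVP, comes to 18.2 kcal/mol at B3LYP-D3(BJ)/def2-SVP, 18.3 kcal/mol at B3LYP/6-31G(d), 22.3 kcal/mol at ωB97M-V/def2-TZVP, 21.3 kcal/mol at ωB97X-D/def2-SVP and 21.5 kcal/mol at ωB97X-D/def2-TZVP. The blind forecast of 22.0 kcal/mol for the barrier in free energy (low modes after Grimme, 1 M) above the reactant at its lowest located minimum at ωB97X-D/def2-TZVP//B3LYP-D3(BJ)/def2-SVP in the gas phase lies 0.5 kcal/mol over the calculated value and counts as a hit.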